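`C/[CH:1]=[CH:9]/[CH:3]=[CH2:2].C=C[CH:7]=[O:5]`

Let us start with the ring of six reacting atoms at the saddle point: C1, C9, C3, C2, C7 and O5, closed in the exo arrangement. The diene `[CH2:2]=[CH:3]/[CH:9]=[CH:1]/C` brings C1, C9, C3 and C2. Its partner `C=C[CH:7]=[O:5]` brings only its aldehyde end, C7 and O5, and keeps its vinyl group as a spectator on C7.

We read the changes off the drawing. C2-C7 forms and C1-O5 forms. C3-C9 rises to a double bond. C2-C3 drops to a single bond, C9-C1 drops to a single bond, and C7-O5 drops to a single bond. What we get is `C=C[C@H:7]1[CH2:2][CH:3]=[CH:9][C@H:1](C)[O:5]1`, with the methyl group on C1 and the vinyl group on C7, both next to the ring oxygen.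

The saddle point and the minima on both sides were optimised at B3LYP-D3(BJ)/def2-SVP; every other level we name is a single point on those geometries. So we put two questions on the board. How high is the barrier at each level? How far does each one stand from the number of the geometry's own level?

A word on conventions before any energy: unless something else is named, an energy here is an electronic energy at B3LYP-D3(BJ)/def2-SVP in the gas phase, and a barrier is counted from the separated molecules.

For the geometry's own level we write down a barrier in electronic energy above the separated molecules at B3LYP-D3(BJ)/def2-SVP in the gas phase that comes to 20.5 kcal/mol. Next on the board is a barrier in electronic energy above the separated molecules at B3LYP/6-31G(d)//B3LYP-D3(BJ)/def2-SVP in the gas phase that comes to 27.5 kcal/mol. The third entry is a barrier in electronic energy above the separated molecules at M06-2X/6-31G(d)//B3LYP-D3(BJ)/def2-SVP in the gas phase that comes to 22.1 kcal/mol. Then we have a barrier in electronic energy above the separated molecules at PBE0-D3(BJ)/def2-TZVP//B3LYP-D3(BJ)/def2-SVP in the gas phase that comes to 20.5 kcal/mol. The two remaining levels share one name up to the basis set, and they give a barrier in electronic energy above the separated molecules at ωB97X-D/def2-SVP//B3LYP-D3(BJ)/def2-SVP in the gas phase that comes to 23.9 kcal/mol and a barrier in electronic energy above the separated molecules at ωB97X-D/def2-TZVP//B3LYP-D3(BJ)/def2-SVP in the gas phase that comes to 26.9 kcal/mol.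

Now the second question, in the same order of levels. Set against B3LYP-D3(BJ)/def2-SVP, B3LYP/6-31G(d)//B3LYP-D3(BJ)/def2-SVP raises the barrier, counted from the separated molecules, by 7.0 kcal/mol, both in electronic energy in the gas phase. Set against B3LYP-D3(BJ)/def2-SVP, M06-2X/6-31G(d)//B3LYP-D3(BJ)/def2-SVP raises the barrier, counted from the separated molecules, by 1.6 kcal/mol, both in electronic energy in the gas phase. Set against B3LYP-D3(BJ)/def2-SVP, PBE0-D3(BJ)/def2-TZVP//B3LYP-D3(BJ)/def2-SVP moves the barrier, counted from the separated molecules, by 0.0 kcal/mol, which counts as about the same, both in electronic energy in the gas phase. Set against B3LYP-D3(BJ)/def2-SVP, ωB97X-D/def2-SVP//B3LYP-D3(BJ)/def2-SVP raises the barrier, counted from the separated molecules, by 3.4 kcal/mol, both in electronic energy in the gas phase. Set against B3LYP-D3(BJ)/def2-SVP, ωB97X-D/def2-TZVP//B3LYP-D3(BJ)/def2-SVP raises the barrier, counted from the separated molecules, by 6.5 kcal/mol, both in electronic energy in the gas phase.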